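Take the reaction as drawn, `CCC(=O)[C:7]([S:5][CH2:8][CH:3]=[CH2:2])=[CH2:1]>>CCC(=O)[C:7](=[S:5])[CH2:1][CH2:2][CH:3]=[CH2:8]`, and read the groups off it. Look at the carbon C7. It carries three neighbours: the sulfur S5, the methylene end C1 through a double bond, and the carbonyl carbon of a ketone, whose other side bears an ethyl group. So the ketone group sits right on one of the reacting atoms. Now go the other way from S5. Its second neighbour is C8, a methylene carbon. C8 is joined to C3, and C3 is joined to the terminal methylene C2 by a double bond. That gives you an allyl group and a vinyl group on the same sulfur, with the ketone group on the vinyl carbon C7. C1 and C2 are the two ends of a chain of six atoms: C1, C7, S5, C8, C3, C2.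

The step drawn here, read from left to right, is a Claisen-type [3,3]-sigmatropic rearrangement of an allyl vinyl or allyl aryl ether, sulfide or amine.

Read across the arrow and you see what has to change. C1-C2 forms and S5-C8 breaks. C7-S5 rises to a double bond and C8-C3 rises to a double bond, while C1-C7 drops to a single bond and C3-C2 drops to a single bond. The ketone group stays on C7 on both sides of the arrow.

You have the drawing, so now walk the path. You need two conventions for that. The level is B3LYP-D3(BJ)/def2-SVP in the gas phase and the energies are given in electronic energy, unless something else is named; a barrier is counted from the minimum at the reactant end of the path. Bond orders are Wiberg bond orders in the IAO basis.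

Take C1-C2 and S5-C8, the two bonds that form and break; in the calculation, at 2% of the stretch of the path in which the bonds change the electronic energy at B3LYP-D3(BJ)/def2-SVP in the gas phase is 4.0 kcal/mol above the minimum at the reactant end of the path, with C1-C2 at 2.72 Å (bond order 0.06), S5-C8 at 1.91 Å (0.90).

Where does the transition state lie? The transition state lies at 45% of the stretch of the path in which the bonds change. At that saddle point the reacting atoms form a ring of six atoms, a chair: they lie roughly as in the chair form of cyclohexane.

How far have the two bonds that form and break changed there? The two forming and breaking bonds have made 47% of their change in bond order at the transition state, on average: by that measure (under 40% early, over 60% late) it is central; where it lies on the way, in per cent of the stretch, is another measure.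

And how high is that saddle point? The computed climb comes out as a barrier of 14.7 kcal/mol in electronic energy above the minimum at the reactant end of the path at B3LYP-D3(BJ)/def2-SVP in the gas phase. Next to it the calculation places a barrier of 21.0 kcal/mol in electronic energy above the minimum at the reactant end of the path at ωB97M-V/def2-TZVP//B3LYP-D3(BJ)/def2-SVP in the gas phase. The path has a single stage.

Now look again at C1-C2 and S5-C8: at 100% of the stretch of the path in which the bonds change the electronic energy at B3LYP-D3(BJ)/def2-SVP in the gas phase is 1.8 kcal/mol below the minimum at the reactant end of the path, with C1-C2 at 1.58 Å (bond order 0.92), S5-C8 at 2.90 Å (0.07).

The point at 100% of that stretch is not the path's end: its energy stands 3.4 kcal/mol above the minimum at the product end of the path. The calculation gives a -5.2 kcal/mol reaction energy in electronic energy between the minima at the two ends of the path at B3LYP-D3(BJ)/def2-SVP in the gas phase.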